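What sits on the reacting atoms, going by the drawing alone? The step as drawn is `C[Si:6](C)(C)[CH2:8][C:1](C=O)=[O:9]>>C[Si:6](C)(C)[O:9][C:1](C=O)=[CH2:8]`. On the left, C8 is a methylene carbon that carries the trimethylsilyl group, with Si6 as its silicon. Three methyl groups and C8 are all that stand on Si6. Next to C8 stands C1, a carbonyl carbon with O9 as its oxygen, and C1 also bears an aldehyde group. On the right, Si6 sits on O9, C8 is a methylene end, and the aldehyde group is still on C1, drawn alike on both sides. Read off the two sides, Si6-O9 forms and Si6-C8 breaks, while C8-C1 rises to a double bond and C1-O9 drops to a single bond. The step drawn here, read from left to right, is a 1,3-shift of a silyl group from carbon to oxygen.

What could be expected from these structures alone? The forecaster pictured Si6, C8, C1 and O9 drawn into one tight arrangement. The forecaster argued that silicon would tolerate this arrangement better than carbon. It reasoned that silicon could widen its coordination and take up a lone pair of O9. It expected Si6-O9 to develop before Si6-C8 let go. It expected negative charge to build on C8 as that bond went, and it mistakenly thought the aldehyde group on C1 would spread the charge, which resonance can carry onto O9 but not into the cross-conjugated aldehyde. The forecaster expected one stage with no intermediate. It thought the transition state should lie roughly midway. The forecaster reasoned that the partial loss of a bond to carbon would keep the barrier up, and it thought that the pull toward a stronger silicon-oxygen bond would hold the barrier down.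

Now to the calculation, on stated terms. Barriers are counted from the minimum at the reactant end of the path; unless something else is named they are given in electronic energy, in the gas phase, at B3LYP-D3(BJ)/def2-SVP. By bond order is meant the Wiberg bond order in the IAO basis, by charge the IAO charge.

What do Si6-O9 and Si6-C8 look like near the start of the stretch? At 3% of the stretch of the path in which the bonds change the electronic energy at B3LYP-D3(BJ)/def2-SVP in the gas phase is 17.5 kcal/mol above the minimum at the reactant end of the path, with Si6-O9 at 2.45 Å (bond order 0.09), Si6-C8 at 1.98 Å (0.75).

Where, on that stretch, does the transition state lie? The transition state comes at 48% of the stretch of the path in which the bonds change. The blind forecast that the transition state would be central holds: the two forming and breaking bonds have made 52% of their change in bond order at the transition state, on average: by that measure (under 40% early, over 60% late) it is central; where it lies on the way, in per cent of the stretch, is another measure.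

How high does the energy stand at that transition state? The calculation gives a barrier in electronic energy above the minimum at the reactant end of the path at ωB97M-V/def2-TZVP//B3LYP-D3(BJ)/def2-SVP in the gas phase that comes to 34.1 kcal/mol. Beside it stands a barrier in electronic energy above the minimum at the reactant end of the path at B3LYP-D3(BJ)/def2-SVP in the gas phase that comes to 37.1 kcal/mol. The blind forecast of 28.0 kcal/mol for the barrier in electronic energy above the minimum at the reactant end of the path at B3LYP-D3(BJ)/def2-SVP in the gas phase came out 9.1 kcal/mol too low.

Do Si6-O9 and Si6-C8 change together or one after the other? Si6-O9 is half changed at 50% of the stretch of the path in which the bonds change. Si6-C8 is half changed at 44% of that stretch. As for the sequence, the blind forecast that Si6-O9 would change before Si6-C8 along the path has the numbers leaning against it: they put Si6-C8 ahead, though not by enough on every measure for a firm call.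

Does the path break into stages? The forecast that the path would run in one stage holds: along the path the bonds change in one stage.

Where do Si6-O9 and Si6-C8 stand toward the other end of the stretch? At 96% of the stretch of the path in which the bonds change the electronic energy at B3LYP-D3(BJ)/def2-SVP in the gas phase is 13.5 kcal/mol above the minimum at the reactant end of the path, with Si6-O9 at 1.78 Å (bond order 0.66), Si6-C8 at 2.79 Å (0.03). At 96% of that stretch the path is not yet at its end: the energy there lies 24.8 kcal/mol above the minimum at the product end of the path. The step comes with a -11.3 kcal/mol reaction energy in electronic energy between the minima at the two ends of the path at B3LYP-D3(BJ)/def2-SVP in the gas phase.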